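The bonds to make and break come straight off the drawing: `COc1ccc([N-:4][N+:3]#[C:1]C)cc1.FC(F)(F)[C:9]#[N:8]>>COc1ccc(-[n:4]2[n:3][c:1](C)[n:8][c:9]2C(F)(F)F)cc1`. As drawn, from left to right, this step is a 1,3-dipolar cycloaddition of a nitrile imine to a cyano group.

On the left, the nitrile imine is a chain of three atoms: N4, N3 and C1. N4 carries a formal negative charge and is bonded to a benzene ring, which has a methoxy group para to N4. N3 carries a formal positive charge, with a single bond to N4 and a triple bond to C1. C1 carries a methyl group. The other molecule is trifluoroacetonitrile, `[N:8]#[C:9]C(F)(F)F`: C9 carries a trifluoromethyl group and has a triple bond to N8, which has no further substituent.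

On the right stands one molecule, a triazole, `COc1ccc(-[n:4]2[n:3][c:1](C)[n:8][c:9]2C(F)(F)F)cc1`, whose five-membered ring holds three nitrogens and two carbons. C1-N8 is a new bond, joining the methyl-bearing carbon of the chain to the nitrogen of the cyano group. N4-C9 is the other new bond, joining the nitrogen that bears the benzene ring to the carbon that bears the trifluoromethyl group. No connection between atoms is gone: the atoms of C1-N3 and those of N8-C9 remain neighbours, and each pair, triply bonded on the left, is a ring bond on the right. The formal charges drawn at N4 and N3 are absent from the product. Among the ring nitrogens, N4 alone carries a substituent.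

The comparison is of electronic energies in the gas phase; the two levels differ in how the energy is computed, not in the structures: the geometries are those of B3LYP-D3(BJ)/def2-SVP; each reaction energy is taken between the separate, relaxed molecules of the two sides. This step's reaction energy reads -88.3 kcal/mol at B3LYP-D3(BJ)/def2-SVP and -80.2 kcal/mol at B3LYP-D3(BJ)/def2-TZVP; the shift is +8.1 kcal/mol. In this class, with 76 steps counted, the median shift is +9.0 kcal/mol, with eight of ten between +8.0 kcal/mol and +10.5 kcal/mol; not among those counted, this step lies inside that span. For a further step of this class, the estimate of the reaction energy at B3LYP-D3(BJ)/def2-TZVP is the value at B3LYP-D3(BJ)/def2-SVP plus 9.0 kcal/mol, usually to within 1.5 kcal/mol, as far as that span reaches from the median; the margin tells how well the one level can stand in for the other in this class, not how accurate either is. On this step: -88.3 kcal/mol plus 9.0 kcal/mol gives -79.3 kcal/mol; at B3LYP-D3(BJ)/def2-TZVP the calculation gives -80.2 kcal/mol; the difference, 0.9 kcal/mol, is inside the margin; taken over unchanged, the value at B3LYP-D3(BJ)/def2-SVP would lie 8.1 kcal/mol from the one at B3LYP-D3(BJ)/def2-TZVP.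

How often such an estimate holds was counted on some computed cases of the class; for further cases it may hold less often.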